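`COC(=O)[N:5]=[N+:8]=[N-:4].COC[C:3]1=[CH:1]CCC1`

The ring in which the bonds change has five atoms: N5, N8 and N4 of the azide, and C3 and C1 of the alkene, all labelled in `COC(=O)[N:5]=[N+:8]=[N-:4].COC[C:3]1=[CH:1]CCC1>>COC[C@:3]12CCC[C@H:1]1[N:5](C(=O)OC)[N:8]=[N:4]2`. As drawn, from left to right, this step is a 1,3-dipolar cycloaddition of an azide to an alkene.

In the azide chain N5 is joined to N8 and N8 to N4, with a formal positive charge on N8 and a formal negative charge on N4. N5 also carries the methoxycarbonyl group, whose carbonyl carbon is bonded straight to it. In the alkene, C3 and C1 share the double bond of a five-membered carbon ring, and three methylene groups complete that ring. C3 carries the methoxymethyl group and C1 carries one hydrogen.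

Two bonds form: N5-C1 and N4-C3. The two end nitrogens of the azide chain thus go to the two alkene carbons: N5, with its methoxycarbonyl group, to the carbon that bears the hydrogen, and N4 to the carbon that bears the methoxymethyl group. C1-C3 drops to a single bond, and N5-N8 drops to a single bond as well. The drawn product has two five-membered rings that share the carbons C1 and C3. In it, N5 has three neighbours: N8, C1 and the carbonyl carbon.

The setting, unless another is named: electronic energy, B3LYP-D3(BJ)/def2-SVP, the gas phase, with a barrier measured from the complex of the two partners. Bond orders are Wiberg bond orders in the IAO basis and charges are IAO charges. How far apart do N5 and C1, and N4 and C3, stand near the start of the stretch in which the bonds change? 3% of the way along the stretch of the path in which the bonds change, the electronic energy at B3LYP-D3(BJ)/def2-SVP in the gas phase lies 11.5 kcal/mol above the complex of the two partners; N5-C1 measures 2.53 Å (bond order 0.06), N4-C3 measures 2.63 Å (0.06).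

Where on the path does the transition state lie? The transition state comes at 39% of the stretch of the path in which the bonds change. How far have the bond changes come there? Judged by how far the bond changes have come at the transition state, 30% on average (under 40% early, over 60% late), the transition state is early; the per cent of the stretch says where it lies on the way, which is another measure. Along the path the bonds change in one stage.

How high is that transition state? The climb to it comes to a 17.0 kcal/mol barrier at B3LYP-D3(BJ)/def2-SVP in the gas phase, in electronic energy, above the complex of the two partners. Beside it stands a 21.8 kcal/mol barrier at ωB97M-V/def2-TZVP//B3LYP-D3(BJ)/def2-SVP in the gas phase, in electronic energy, above the complex of the two partners.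

What do N5-C1 and N4-C3 measure close to the far side of the stretch, and where does the energy stand there? 99% of the way along the stretch of the path in which the bonds change, the electronic energy at B3LYP-D3(BJ)/def2-SVP in the gas phase lies 14.5 kcal/mol below the complex of the two partners; N5-C1 measures 1.61 Å (bond order 0.88), N4-C3 measures 1.53 Å (0.93). The point at 99% of that stretch is not the path's end: its energy stands 13.2 kcal/mol above the minimum at the product end of the path. The step as a whole comes out with a reaction energy of -27.7 kcal/mol at B3LYP-D3(BJ)/def2-SVP in the gas phase, in electronic energy, between the minima at the two ends of the path.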